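`COC(=O)C[CH2:9][C:7](=O)[CH:3]=[N+:5]=[N-:6]`

Bonds first. C9-C3 has to form, C9-C7 has to break, and C3-N5 has to break. That is one bond made and two lost. The molecule is `COC(=O)C[CH2:9][C:7](=O)[CH:3]=[N+:5]=[N-:6]`. C7 is the ketone carbon. C3 is the diazo carbon next to it, and C9 is the methylene carbon on the other side of C7. The chain behind C9 ends in the ester group. So C9 has to shift from C7 to C3. C7-C3 rises to a double bond, and N5-N6 to a triple bond. Nitrogen leaves as `N#N`, and what stays behind is the ketene `COC(=O)CCC=C=O`.

I commit to that step and look for its height. The saddle point and the minima on both sides were optimised at B3LYP-D3(BJ)/def2-SVP, and every other level is a single point on those geometries. Unless something else is named, an energy here is an electronic energy at B3LYP-D3(BJ)/def2-SVP in the gas phase, and a barrier is counted from the reactant at its lowest located minimum. How far does the barrier of this one saddle point differ from level to level? Which way does each shift go? What does the reaction energy come to at each level?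

I take the shifts now, one functional after another, one basis set after another. I start with the same functional on a new basis set. Going from B3LYP-D3(BJ)/def2-SVP to B3LYP-D3(BJ)/def2-TZVP//B3LYP-D3(BJ)/def2-SVP, in electronic energy in the gas phase, lowers the barrier, counted from the reactant at its lowest located minimum, by 5.5 kcal/mol. Now a second functional, on two basis sets. Going from B3LYP-D3(BJ)/def2-SVP to M06-2X/6-311+G(d,p)//B3LYP-D3(BJ)/def2-SVP, in electronic energy in the gas phase, lowers the barrier, counted from the reactant at its lowest located minimum, by 7.3 kcal/mol. On the other basis set, going from B3LYP-D3(BJ)/def2-SVP to M06-2X/def2-TZVP//B3LYP-D3(BJ)/def2-SVP, in electronic energy in the gas phase, lowers the barrier, counted from the reactant at its lowest located minimum, by 6.1 kcal/mol. Now a third functional, on the basis set of the geometry. Going from B3LYP-D3(BJ)/def2-SVP to PBE0-D3(BJ)/def2-SVP//B3LYP-D3(BJ)/def2-SVP, in electronic energy in the gas phase, raises the barrier, counted from the reactant at its lowest located minimum, by 5.1 kcal/mol. A fourth functional comes next, on that same basis set. Going from B3LYP-D3(BJ)/def2-SVP to ωB97X-D/def2-SVP//B3LYP-D3(BJ)/def2-SVP, in electronic energy in the gas phase, moves the barrier, counted from the reactant at its lowest located minimum, by 0.6 kcal/mol, which counts as about the same.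

Those are the differences. Now I write down the barriers themselves, in the same order of levels, with the geometry's own level at the head. The barrier in electronic energy above the reactant at its lowest located minimum in the gas phase, always with the saddle point and the minima on both sides as optimised at B3LYP-D3(BJ)/def2-SVP, comes to 43.5 kcal/mol at B3LYP-D3(BJ)/def2-SVP, 38.0 kcal/mol at B3LYP-D3(BJ)/def2-TZVP, 36.2 kcal/mol at M06-2X/6-311+G(d,p), 37.4 kcal/mol at M06-2X/def2-TZVP, 48.6 kcal/mol at PBE0-D3(BJ)/def2-SVP and 44.1 kcal/mol at ωB97X-D/def2-SVP.

One question is left, and it concerns the two ends of the step. I set the separate molecules `COC(=O)CCC=C=O` and `N#N` against `COC(=O)CCC(=O)C=[N+]=[N-]`, and I keep the same order of levels. The calculation gives a -20.7 kcal/mol reaction energy in electronic energy between the separate, relaxed molecules of the two sides at B3LYP-D3(BJ)/def2-SVP in the gas phase. Next comes a -26.5 kcal/mol reaction energy in electronic energy between the separate, relaxed molecules of the two sides at B3LYP-D3(BJ)/def2-TZVP//B3LYP-D3(BJ)/def2-SVP in the gas phase. Then I write down a -30.6 kcal/mol reaction energy in electronic energy between the separate, relaxed molecules of the two sides at M06-2X/6-311+G(d,p)//B3LYP-D3(BJ)/def2-SVP in the gas phase. Beside it stands a -30.5 kcal/mol reaction energy in electronic energy between the separate, relaxed molecules of the two sides at M06-2X/def2-TZVP//B3LYP-D3(BJ)/def2-SVP in the gas phase. Two entries remain, and the first is a -17.4 kcal/mol reaction energy in electronic energy between the separate, relaxed molecules of the two sides at PBE0-D3(BJ)/def2-SVP//B3LYP-D3(BJ)/def2-SVP in the gas phase. The other is a -23.2 kcal/mol reaction energy in electronic energy between the separate, relaxed molecules of the two sides at ωB97X-D/def2-SVP//B3LYP-D3(BJ)/def2-SVP in the gas phase.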